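`CC(C)[C:8](C)=[CH2:7].C[C:4](=[O:1])[O:2][OH:10]>>CC(C)[C@@:8]1(C)[CH2:7][O:10]1.C[C:4]([OH:1])=[O:2]`

`COC[C:8](C)=[CH2:7].C[C:4](=[O:1])[O:2][OH:10]>>COC[C@:8]1(C)[CH2:7][O:10]1.C[C:4]([OH:1])=[O:2]`

Read from left to right, both reactions drawn here are of one class: each is an epoxidation of an alkene by a peracid (the Prilezhaev reaction).

The isopropyl member carries an isopropyl group on C8, and the methoxymethyl member carries a methoxymethyl group there; that is the one change between the two drawings. In both alkenes, C8 also bears a methyl group and is double-bonded to C7, a terminal methylene carbon. The partner in both reactions is peracetic acid. Its carbonyl carbon C4 bears a methyl group, is double-bonded to O1 and is single-bonded to O2. O2 is joined to O10, which carries the hydrogen H10.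

The bond changes are the same in both reactions. O10 passes from the peracid to the alkene: the O10-O2 bond breaks, and C7-O10 and C8-O10 form. H10 passes from one oxygen to another: the O10-H10 bond breaks and H10-O1 forms. C7-C8 drops to a single bond. On the acid side, C4-O1 drops to a single bond and O2-C4 rises to a double bond.

The changed group sits directly on C8, an atom that gains a bond to O10. One product is an epoxide, a ring of three atoms with one oxygen, and its methyl and changed group share one ring carbon. The other product, in both reactions, is acetic acid.

Both media use one set of geometries, optimised in the gas phase; a gap is called only where it is larger than 1.0 kcal/mol; every barrier below is an electronic energy at B3LYP-D3(BJ)/def2-SVP; both members' barriers are counted from the separated molecules.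

In the gas phase one finds a barrier of 9.2 kcal/mol for the isopropyl member and of 9.4 kcal/mol for the methoxymethyl member; with 0.2 kcal/mol between the two, the barriers are too close to call.

The isopropyl member's barrier stands at 7.1 kcal/mol and the methoxymethyl member's at 8.8 kcal/mol in a conductor-like polarizable continuum model of acetonitrile; between the two lies a gap of 1.7 kcal/mol, the isopropyl member being the lower.

Set against the gas phase, the conductor-like model of acetonitrile moves the isopropyl member's barrier by -2.1 kcal/mol and the methoxymethyl member's by -0.6 kcal/mol; taken as the methoxymethyl member's barrier less the isopropyl member's, the gap is +0.2 kcal/mol in the gas phase and +1.7 kcal/mol in the conductor-like model of acetonitrile, a move of 1.5 kcal/mol.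

For the 539 pairs counted in this class, which 397 reactions make up, by size, the median move is 1.7 kcal/mol for a barrier and 0.5 kcal/mol for a gap, and eight gaps of ten move by 1.3 kcal/mol or less; among the 380 pairs with a called gap in the gas phase the order is the same in the conductor-like model of acetonitrile for 320, the other way round for 3 and too close to call for 57; this pair is one of those counted.

As for a further pair of this class, carry the gap over from the gas phase to the conductor-like model of acetonitrile unchanged and allow 1.3 kcal/mol, which covers eight cases of ten; a single barrier is another matter: its median move, 1.7 kcal/mol, is at least twice the gap's, 0.5 kcal/mol; how true the continuum model is lies outside these numbers.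

The gap of this pair moves by 1.5 kcal/mol, which lies beyond the 1.3 kcal/mol that covers eight cases of ten; too close to call in the gas phase, the pair's order is called in the conductor-like model of acetonitrile: the isopropyl member has the lower barrier.

How often such an estimate holds was counted on some computed cases of the class; for further cases it may hold less often.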